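I begin with what the forecaster could see. It had the drawn structures of the step, the bonds that change, the level, the medium and the question. It had no energy, no distance and no bond order from any calculation. I lay out the same drawing.

The reaction as drawn reads `C[C@@]1(C2CC2)C[C@@H:3]2[C:5](=O)[O:6][C@H:9]1[CH:7]=[CH:4]2>>O=[C:5]=[O:6].C[C@@]1(C2CC2)C[CH:3]=[CH:4][CH:7]=[CH:9]1`.

As drawn, from left to right, this step is a retro-Diels-Alder loss of carbon dioxide from the bicyclic adduct of a 2-pyrone and an alkene.

I read the left side atom by atom. C3 and C9 are the two bridgeheads. C3 carries the carbonyl carbon C5. C9 carries the ring oxygen O6. C5 and O6 are bonded to each other, and that pair forms the bridge. C5 also holds a second oxygen as its carbonyl. One link between the bridgeheads is C4 and C7, drawn as a double bond. The other link runs through a methylene carbon and a quaternary carbon. That quaternary carbon bears a methyl group and a cyclopropyl group, and it is bonded to C9. The carbon ring has six members on both sides of the arrow.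

Now I commit to what must change. C3-C5 breaks. C9-O6 breaks. O6-C5 rises to a double bond, and C5 and O6 leave with the carbonyl oxygen as `O=C=O`. C3-C4 rises to a double bond. C7-C9 rises to a double bond. C4-C7 drops to a single bond. The ring left behind is `C[C@]1(C2CC2)C=CC=CC1`.

The forecaster reasoned that both bridgeheads were allylic to the existing alkene. It expected whatever character developed at either end to spread into the pi system as the bonds stretched. It argued that this would keep the barrier beneath that of a simple carbon-carbon homolysis. The forecaster thought that forming linear carbon dioxide would make the step exothermic. It concluded that the transition state should not lie late, and it expected a central one. The forecaster reasoned that a carbon-carbon bond had to stretch further before its interaction was largely lost. It thought the carbon-oxygen bond the weaker of the two. It expected the carbon-carbon bond to be the longer one at the transition state. It concluded with a figure for the barrier and a figure for each length.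

Now I open the optimised structures. I take the carbon-carbon bond. The calculation has C3-C5 measuring 1.53 Å at the reactant end of the path and C3-C5 measuring 1.78 Å at the transition state.

The forecast of 2.25 Å for C3-C5 turned out 0.47 Å too long.

Next comes the oxygen side. The same path has C9-O6 measuring 1.45 Å at the reactant end of the path and C9-O6 measuring 2.22 Å at the transition state.

The forecast of 2.05 Å for C9-O6 turned out 0.17 Å too short.

Now the electrons. Charges are IAO charges and bond orders are Wiberg bond orders in the IAO basis, at B3LYP-D3(BJ)/def2-SVP. The saddle point carries a C3-C5 bond order of 0.60 at the transition state and a C9-O6 bond order of 0.26. Around the ring it carries a C3-C4 bond order of 1.27, a C7-C9 bond order of 1.44 and a C4-C7 bond order of 1.45. In the leaving fragment I find an O6-C5 bond order of 1.51.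

What about the charges on the bridge? Oxygen O6 carries -0.34 e on O6 at the reactant end of the path and -0.45 e on O6 at the transition state. Its partner has 0.51 e on C5 at the reactant end of the path and 0.53 e on C5 at the transition state.

How far has each breaking bond come? C3-C5 stands at 36% of its change in bond order, and C9-O6 stands at 72% of its change in bond order. On average the two breaking bonds stand at 54% of their change in bond order. The pair shows a synchronicity of 0.68 at the transition state. Along the path C3-C5 lags behind C9-O6. The path has a single stage.

The blind forecast that the transition state would be central holds: this is a central transition state.

Only now do I ask for energies. Unless the sentence names something else, read every energy as electronic energy at ωB97M-V/def2-TZVP on geometries from B3LYP-D3(BJ)/def2-SVP in the gas phase and every barrier as measured from the reactant at its lowest located minimum. Across the whole step the calculation has a reaction energy of -1.8 kcal/mol between the separate, relaxed molecules of the two sides, in electronic energy at ωB97M-V/def2-TZVP//B3LYP-D3(BJ)/def2-SVP in the gas phase.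

The climb is the question left. I start with the surrounding medium. Going from the gas phase to a conductor-like polarizable continuum model of acetonitrile at B3LYP-D3(BJ)/def2-SVP, in electronic energy, lowers the barrier, counted from the reactant at its lowest located minimum, by 1.8 kcal/mol, and going from the gas phase to the SMD (solvation model based on density) continuum model of acetonitrile at B3LYP-D3(BJ)/def2-SVP, in electronic energy, lowers the barrier, counted from the reactant at its lowest located minimum, by 1.4 kcal/mol. Going from the gas phase to a conductor-like polarizable continuum model of toluene at B3LYP-D3(BJ)/def2-SVP, in electronic energy, moves the barrier, counted from the reactant at its lowest located minimum, by 0.9 kcal/mol: the two values count as about the same, and going from the gas phase to the SMD (solvation model based on density) continuum model of toluene at B3LYP-D3(BJ)/def2-SVP, in electronic energy, moves the barrier, counted from the reactant at its lowest located minimum, by 0.7 kcal/mol: the two values count as about the same.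

Now the height itself. Level after level on the same structures (the saddle point and the minima on both sides, from B3LYP-D3(BJ)/def2-SVP), the barrier in electronic energy above the reactant at its lowest located minimum in the gas phase reads 32.5 kcal/mol at B3LYP-D3(BJ)/def2-SVP, 41.6 kcal/mol at M06-2X/6-31G(d), 37.8 kcal/mol at PBE0-D3(BJ)/def2-SVP, 35.9 kcal/mol at PBE0-D3(BJ)/def2-TZVP and 39.5 kcal/mol at ωB97M-V/def2-TZVP.

The blind forecast of 31.0 kcal/mol for the barrier in electronic energy above the reactant at its lowest located minimum at ωB97M-V/def2-TZVP//B3LYP-D3(BJ)/def2-SVP in the gas phase turned out 8.5 kcal/mol too low.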